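`COC[CH2:3][OH:1].COC[C:4](C)=[O:5]>>COC[CH:3]=[O:1].COC[C@@H:4](C)[OH:5]`

`FC(F)[CH2:3][OH:1].COC[C:4](C)=[O:5]>>FC(F)[CH:3]=[O:1].COC[C@H:4](C)[OH:5]`

One class holds both reactions shown: taken from left to right as drawn, either one is an uncatalysed transfer of two hydrogens from an alcohol to a carbonyl group.

The single change between the two: C3 carries a methoxymethyl group in the methoxymethyl member and a difluoromethyl group in the difluoromethyl member. Each left-hand side has two molecules. One is a primary alcohol, with O1 and H3 on C3 and H1 on O1. The other is a ketone, the same in both members, whose carbonyl carbon C4 bears a methyl group and a methoxymethyl group and is double-bonded to O5. Each right-hand side also has two molecules: an aldehyde, with C3 and O1 as its carbonyl group, and a secondary alcohol, with the former H3 on C4 and the former H1 on O5. New on the right are H3-C4 and H1-O5. Gone from the left are H3-C3 and O1-H1. C3-O1 rises to a double bond, and C4-O5 drops to a single bond. All of this goes for both members. The group that varies sits directly on C3, an atom whose bonds change, on both sides: on the alcohol at the left, on the aldehyde at the right. That places it next to C3, and it shares a molecule with neither C4 nor O5.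

What is compared throughout is the electronic reaction energy at B3LYP-D3(BJ)/def2-SVP; right-hand side less left-hand side, taken between the separate, relaxed molecules of the two sides: that is either member's reaction energy; reaction energies are ranked with their signs, the more negative being the lower, and not ranked at 1.0 kcal/mol or less apart; reactants and products keep their gas-phase structures, and the solvent model is applied to these in a single-point calculation.

The reaction energies in the gas phase are 4.5 kcal/mol (the methoxymethyl member) and 8.9 kcal/mol (the difluoromethyl member), so that the methoxymethyl member lies 4.4 kcal/mol lower.

Taken in a conductor-like polarizable continuum model of acetonitrile, the reaction energy is 4.1 kcal/mol in the methoxymethyl member's case and 10.7 kcal/mol in the difluoromethyl member's; the difference comes to 6.6 kcal/mol, and the lower value belongs to the methoxymethyl member.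

Run the difluoromethyl member's reaction forwards and the methoxymethyl member's backwards, on paper: the energy of that exchange is the difluoromethyl member's reaction energy less the methoxymethyl member's.

Putting the conductor-like model of acetonitrile in place of the gas phase shifts the methoxymethyl member's reaction energy by -0.4 kcal/mol and the difluoromethyl member's by +1.8 kcal/mol; the difference between the two changes by 2.2 kcal/mol, from +4.4 kcal/mol to +6.6 kcal/mol.

The count for this class covers 242 pairs built from 215 reactions: signs aside, the median is 0.8 kcal/mol for a reaction energy's shift and 0.5 kcal/mol for a difference's change, and 1.1 kcal/mol bounds the change in eight pairs out of ten; of 153 pairs with a lower member in the gas phase, that member is still the lower in the conductor-like model of acetonitrile in 143, the other one in none, and the call is too close in 10; this pair is part of that count.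

Looking ahead to the next pair of this class, the difference in the gas phase is kept as the estimate in the conductor-like model of acetonitrile, with 1.1 kcal/mol either way covering eight cases out of ten; the ranking is kept in 143 of 153 ranked pairs; for a single reaction energy the median shift is 0.8 kcal/mol, above the difference's 0.5 kcal/mol yet under two times that; whether the continuum model is right in itself, these counts do not say.

In this pair the difference changes by 2.2 kcal/mol, outside the rule's 1.1 kcal/mol; and the methoxymethyl member keeps the lower reaction energy from the gas phase to the conductor-like model of acetonitrile.

How often such an estimate holds was counted on some computed cases of the class; for further cases it may hold less often.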